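`C1C[N+:6]([O-:3])=[CH:2]C1.CC(=O)N(C)C[C:4]#[CH:1]`

I start with what sits on the reacting atoms. C2 carries one hydrogen and a ring methylene, and it is double-bonded to N6. N6 carries a formal positive charge and bears O3, which carries a formal negative charge. The nitrone is a five-membered ring. C1 is the terminal alkyne carbon and carries one hydrogen. C4 carries a methylene group, and that methylene is bonded to an amide nitrogen that also bears a methyl group.

I write the step down: `C1C[N+:6]([O-:3])=[CH:2]C1.CC(=O)N(C)C[C:4]#[CH:1]>>CC(=O)N(C)C[C:4]1=[CH:1][C@H:2]2CCC[N:6]2[O:3]1`.

As drawn, from left to right, this step is a 1,3-dipolar cycloaddition of a nitrone to an alkyne.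

Now I commit to the bonds. C2-C1 forms. O3-C4 forms. C2-N6 drops to a single bond. C1-C4 drops to a double bond.

How high is the climb? The forecaster judged the alkyne to be only weakly activated. It pictured the nitrone as simple and, mistakenly, as fairly nucleophilic at carbon, whereas a nitrone's nucleophilic end is the oxygen. The forecaster reasoned that the ring would lock the nitrone in the reactive geometry and help it react readily.

And how much energy comes out? The forecaster reasoned that one alkyne pi bond and the carbon-nitrogen pi bond would give way to two new sigma bonds. It expected the step to release energy. It argued that the weak nitrogen-oxygen bond of the product would temper that release.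

I need numbers now. The setting, unless another is named: electronic energy, ωB97M-V/def2-TZVP//B3LYP-D3(BJ)/def2-SVP, the gas phase, with a barrier measured from the separated molecules.

The calculation places the saddle point at an 8.8 kcal/mol barrier in electronic energy above the separated molecules at ωB97M-V/def2-TZVP//B3LYP-D3(BJ)/def2-SVP in the gas phase. The blind forecast of 15.5 kcal/mol for the barrier in electronic energy above the separated molecules at ωB97M-V/def2-TZVP//B3LYP-D3(BJ)/def2-SVP in the gas phase was 6.7 kcal/mol too high.

I take the kinds of energy one at a time. Zero-point energy comes in with a 10.0 kcal/mol barrier in electronic energy with zero-point energy above the separated molecules at ωB97M-V/def2-TZVP//B3LYP-D3(BJ)/def2-SVP in the gas phase. Going from electronic energy to electronic energy with zero-point energy at B3LYP-D3(BJ)/def2-SVP in the gas phase raises the barrier, counted from the separated molecules, by 1.2 kcal/mol.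

The next quantity is the heat taken up at constant pressure on the way to the saddle point, with thermal motion and pressure-volume work counted in. For this step I get a 9.4 kcal/mol barrier in enthalpy above the separated molecules at ωB97M-V/def2-TZVP//B3LYP-D3(BJ)/def2-SVP in the gas phase. Going from electronic energy to enthalpy at B3LYP-D3(BJ)/def2-SVP in the gas phase moves the barrier, counted from the separated molecules, by 0.6 kcal/mol: the two values count as about the same.

Next I go to the harmonic free energy, which brings a 23.4 kcal/mol barrier in free energy (harmonic, 1 atm) above the separated molecules at ωB97M-V/def2-TZVP//B3LYP-D3(BJ)/def2-SVP in the gas phase. Going from electronic energy to free energy (harmonic, 1 atm) at B3LYP-D3(BJ)/def2-SVP in the gas phase raises the barrier, counted from the separated molecules, by 14.6 kcal/mol.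

Then I treat the low modes after Grimme and find a 24.0 kcal/mol barrier in free energy (low modes after Grimme, 1 atm) above the separated molecules at ωB97M-V/def2-TZVP//B3LYP-D3(BJ)/def2-SVP in the gas phase.

The standard state is the last thing to change. The harmonic treatment now has a 21.5 kcal/mol barrier in free energy (harmonic, 1 M) above the separated molecules at ωB97M-V/def2-TZVP//B3LYP-D3(BJ)/def2-SVP in the gas phase. The Grimme treatment has a 22.1 kcal/mol barrier in free energy (low modes after Grimme, 1 M) above the separated molecules at ωB97M-V/def2-TZVP//B3LYP-D3(BJ)/def2-SVP in the gas phase.

Now I go to where the step leads. I begin with a reaction energy of -39.9 kcal/mol in electronic energy between the minima at the two ends of the path at B3LYP-D3(BJ)/def2-SVP in the gas phase. I then find a reaction energy of -43.9 kcal/mol in electronic energy between the minima at the two ends of the path at ωB97M-V/def2-TZVP//B3LYP-D3(BJ)/def2-SVP in the gas phase. The calculation also has a reaction energy of -53.8 kcal/mol in electronic energy between the separate, relaxed molecules of the two sides at ωB97M-V/def2-TZVP//B3LYP-D3(BJ)/def2-SVP in the gas phase. The blind forecast of -46.0 kcal/mol for the reaction energy in electronic energy between the separate, relaxed molecules of the two sides at ωB97M-V/def2-TZVP//B3LYP-D3(BJ)/def2-SVP in the gas phase was 7.8 kcal/mol too high.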